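The forecaster had the two drawn reactants, the two drawn products and the list of bonds that change, and nothing else: no geometry, no energy, no bond order. What the drawings show is plain enough. One reactant is acetaldehyde, `C[CH:1]=[O:6]`, with the carbonyl carbon C1 and the carbonyl oxygen O6. Its partner is `NO[CH:5](N)[OH:7]`, in which the carbon C5 bears the hydrogen H5, an amino group, an aminooxy group and the hydroxyl group made of O7 and H7. The products are `NO[C:5](N)=[O:7]` and ethanol, `C[CH2:1][OH:6]`. Between these pictures two hydrogens change hands. C1-H5 forms and H5-C5 breaks. O6-H7 forms and H7-O7 breaks. C5-O7 rises to a double bond, and C1-O6 drops to a single bond. The six reacting atoms C1, H5, C5, O7, H7 and O6 make up the ring at the saddle point.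

From there the forecaster reasoned about the groups on C5. It thought that both the amino group and the aminooxy group could push electron density toward C5 as H5 is given up. In the forecaster's view the lone pair on the amino nitrogen should do the larger share of the work in stabilising the new carbonyl group. The forecaster judged the carbonyl group of the product to be stronger than the aldehyde carbonyl group that is used up, so it expected an early transition state. The forecaster pictured H5 only a little removed from C5 there, and it expected the new bond to C1 to be long. The hydroxyl hydrogen H7 was expected to sit closer to O7 than to O6, with its old bond stretched only slightly. On the barrier the forecaster argued that breaking two bonds in one ring should cost a good deal in the absence of any surroundings. It reasoned that the groups on C5 should bring the cost toward the bottom of the range it had in mind. The methyl group on acetaldehyde was thought to count for little against that.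

Bond orders (Wiberg, IAO basis) and IAO charges are ours, at B3LYP-D3(BJ)/def2-SVP on the geometries of the RGD1 data set. The saddle point and the energies are that set's own: electronic energies at B3LYP-D3/TZVP in the gas phase, each side as the set optimised it, each molecule on its own. The set assigned the saddle point to this reaction with a trained classifier, and it reports no path followed from it at a DFT level.

The carbon-bound hydrogen comes up for inspection at the head of the list. The optimised saddle point has C1-H5 at 1.34 Å at the transition state and H5-C5 at 1.33 Å. On the new bond to C1, the forecast of 1.42 Å for C1-H5 came out 0.08 Å too long, which counts as a hit. The hydroxyl hydrogen sits between the two oxygens, with H7-O7 at 1.16 Å and O6-H7 at 1.24 Å. The forecast of 1.12 Å for H7-O7 came out 0.04 Å too short, which counts as a hit.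

Lengths of bonds between different elements are awkward to set against each other, and bond orders give a common scale. For H5 the calculation finds a C1-H5 bond order of 0.46 and an H5-C5 bond order of 0.45. For H7 there is an O6-H7 bond order of 0.39 and an H7-O7 bond order of 0.48. The two carbon-oxygen bonds of the ring stand between single and double, with a C5-O7 bond order of 1.26 and a C1-O6 bond order of 1.32.

How much of each bond's change do these values stand for? For the hydrogen on carbon, C1-H5 has made 48% of its change in bond order, and H5-C5 has made 50% of its change in bond order. For the hydrogen on oxygen, O6-H7 has made 45% of its change in bond order, and H7-O7 has made 45% of its change in bond order. Over the whole set, the four forming and breaking bonds have made 47% of their change in bond order on average. As to where that places the saddle point, the blind forecast that the transition state would be early does not hold: the saddle point is central.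

That leaves the energies. The two sides of the equation differ by a reaction energy that comes to -20.0 kcal/mol. For the way back, from the carbonyl product and ethanol, the data set has a 45.9 kcal/mol reverse barrier above the separate products. In the forward direction the computed result is a barrier above the separate reactants that comes to 26.0 kcal/mol. Against that figure, the blind forecast of 24.0 kcal/mol for the barrier came out 2.0 kcal/mol too low, which counts as a hit.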